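In the drawing, `COC(=O)[c:3]1[cH:8][cH:1]oc(=O)[cH:4]1.OC[C:5]#[CH:6]>>COC(=O)[C:3]1=[CH:8][C@H:1]2OC(=O)[C@@H:4]1[C:5](CO)=[CH:6]2`, a methyl ester sits on C3 of the pyrone ring, and C3 is bonded to C4 and C8. C4 is also bonded to the lactone carbonyl carbon, and C1 carries the ring oxygen. On the alkyne, C5 bears the hydroxymethyl group and C6 bears a hydrogen. The step drawn here, read from left to right, is a Diels-Alder reaction of a 2-pyrone with an alkyne. Two bonds form, C4-C5 and C1-C6. C3-C8 rises to a double bond, C4-C3 and C8-C1 drop to single bonds, and C5-C6 goes from a triple to a double bond.

The forecaster reasoned that the diene part of the pyrone was electron-poor on two counts, the ester and the lactone carbonyl. It reasoned that the hydroxymethyl group was nearly neutral, so it concluded that no strong donor-acceptor match was at hand. The pyrone would also have to give up its ring delocalization, and an alkyne should be a poorer partner than a matching alkene because its ends have to bend. It expected the ester on C3 to polarize the diene and so to keep the barrier in check. For the overall energy, the forecaster reasoned that two new single bonds would pay for the lost alkyne bond and the pyrone's conjugation. It expected the bridged framework and the lost pyrone stabilization to pull that gain back, and it still expected a step that releases energy.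

How high is the climb to those two new bonds? Energies are given in electronic energy at ωB97M-V/def2-TZVP//B3LYP-D3(BJ)/def2-SVP in the gas phase, unless something else is named, and a barrier is counted from the separated molecules. The climb to the saddle point comes out as a 19.4 kcal/mol barrier in electronic energy above the separated molecules at ωB97M-V/def2-TZVP//B3LYP-D3(BJ)/def2-SVP in the gas phase. The blind forecast of 27.0 kcal/mol for the barrier in electronic energy above the separated molecules at ωB97M-V/def2-TZVP//B3LYP-D3(BJ)/def2-SVP in the gas phase lies 7.6 kcal/mol over the calculated value.

One saddle point can carry several honest numbers. On the geometries optimised at B3LYP-D3(BJ)/def2-SVP, the saddle point's and those of the minima on both sides, the barrier in electronic energy above the separated molecules in the gas phase comes to 15.2 kcal/mol at B3LYP-D3(BJ)/def2-SVP, 23.2 kcal/mol at B3LYP/6-31G(d), 18.4 kcal/mol at B3LYP-D3(BJ)/def2-TZVP, 18.8 kcal/mol at ωB97X-D/def2-SVP and 19.4 kcal/mol at ωB97M-V/def2-TZVP. Three of these can be set against the level of the geometry itself. First, in electronic energy in the gas phase, the change from B3LYP-D3(BJ)/def2-SVP to B3LYP/6-31G(d)//B3LYP-D3(BJ)/def2-SVP raises the barrier, counted from the separated molecules, by 8.0 kcal/mol. Next, in electronic energy in the gas phase, the change from B3LYP-D3(BJ)/def2-SVP to B3LYP-D3(BJ)/def2-TZVP//B3LYP-D3(BJ)/def2-SVP raises the barrier, counted from the separated molecules, by 3.2 kcal/mol. Finally, in electronic energy in the gas phase, the change from B3LYP-D3(BJ)/def2-SVP to ωB97X-D/def2-SVP//B3LYP-D3(BJ)/def2-SVP raises the barrier, counted from the separated molecules, by 3.6 kcal/mol.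

Solvent comes last. Going from the gas phase to a conductor-like polarizable continuum model of acetonitrile at B3LYP-D3(BJ)/def2-SVP, in electronic energy, moves the barrier, counted from the separated molecules, by 0.5 kcal/mol, which counts as about the same. Going from the gas phase to the SMD (solvation model based on density) continuum model of acetonitrile at B3LYP-D3(BJ)/def2-SVP, in electronic energy, moves the barrier, counted from the separated molecules, by 0.2 kcal/mol, which counts as about the same. Going from the gas phase to a conductor-like polarizable continuum model of toluene at B3LYP-D3(BJ)/def2-SVP, in electronic energy, moves the barrier, counted from the separated molecules, by 0.3 kcal/mol, which counts as about the same. Going from the gas phase to the SMD (solvation model based on density) continuum model of toluene at B3LYP-D3(BJ)/def2-SVP, in electronic energy, moves the barrier, counted from the separated molecules, by 0.3 kcal/mol, which counts as about the same.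

Where does the step lead? The path ends with a -38.3 kcal/mol reaction energy in electronic energy between the minima at the two ends of the path at ωB97M-V/def2-TZVP//B3LYP-D3(BJ)/def2-SVP in the gas phase. The same two ends also give a -35.5 kcal/mol reaction energy in electronic energy between the minima at the two ends of the path at B3LYP-D3(BJ)/def2-SVP in the gas phase. The two sides give a -43.3 kcal/mol reaction energy in electronic energy between the separate, relaxed molecules of the two sides at ωB97M-V/def2-TZVP//B3LYP-D3(BJ)/def2-SVP in the gas phase. The blind forecast of -18.0 kcal/mol for the reaction energy in electronic energy between the separate, relaxed molecules of the two sides at ωB97M-V/def2-TZVP//B3LYP-D3(BJ)/def2-SVP in the gas phase lies 25.3 kcal/mol over the calculated value.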